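Let us put the whole step on the board: `O=[C:3]=[C:1](F)F.FC(F)[C:4]#[C:9]C(F)(F)F>>O=[C:3]1[C:1](F)(F)[C:9](C(F)(F)F)=[C:4]1C(F)F`.

Two bonds have to form, C1-C9 and C3-C4. Nothing breaks outright. C1-C3, the carbon-carbon double bond of the ketene, drops to a single bond. C4-C9 starts as the triple bond of the alkyne and stands as a double bond in the product. C1 carries the two fluorines, C3 keeps its oxygen, C4 carries the difluoromethyl group and C9 the trifluoromethyl group. The product holds a ring of four carbon atoms. As drawn, from left to right, this step is a [2+2] cycloaddition of a ketene with an alkyne to a cyclobutenone.

One saddle point lies between these structures, and we want its height. How high is it? From which point on the energy surface do we count? How much does the number move when we keep the geometries and change the level of theory? We leave all three open for now.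

Before any energy goes on the board, we fix the convention: unless something else is named, barriers are counted from the separated molecules and given in electronic energy, in the gas phase, at ωB97M-V/def2-TZVP//B3LYP-D3(BJ)/def2-SVP. For our saddle point, the calculation gives a 12.6 kcal/mol barrier in electronic energy above the separated molecules at ωB97M-V/def2-TZVP//B3LYP-D3(BJ)/def2-SVP in the gas phase.

That count starts from the two molecules apart. The same saddle point also carries a 16.2 kcal/mol barrier in electronic energy above the complex of the two partners at ωB97M-V/def2-TZVP//B3LYP-D3(BJ)/def2-SVP in the gas phase. How far apart do the two zeros lie at the level of the geometries? Counted from the complex of the two partners the barrier in electronic energy at B3LYP-D3(BJ)/def2-SVP in the gas phase is 5.8 kcal/mol higher than counted from the separated molecules. The depth of the complex is no sharp number here: in a double-zeta basis close partners borrow each other's basis functions, and that lowers both the complex and the transition state by a few kcal/mol against the separated molecules.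

We turn now to the level of theory. Keeping the structures of the saddle point and of the minima on both sides as B3LYP-D3(BJ)/def2-SVP gave them, the barrier in electronic energy above the separated molecules in the gas phase is 6.9 kcal/mol at B3LYP-D3(BJ)/def2-SVP, 4.7 kcal/mol at B3LYP-D3(BJ)/6-31G(d), 10.3 kcal/mol at B3LYP-D3(BJ)/def2-TZVP, 8.8 kcal/mol at M06-2X/6-31G(d) and 12.6 kcal/mol at ωB97M-V/def2-TZVP. Let us write the shifts beside that row. Set against B3LYP-D3(BJ)/def2-SVP, B3LYP-D3(BJ)/6-31G(d)//B3LYP-D3(BJ)/def2-SVP lowers the barrier, counted from the separated molecules, by 2.2 kcal/mol; both barriers are in electronic energy in the gas phase. Moving along the row, set against B3LYP-D3(BJ)/def2-SVP, B3LYP-D3(BJ)/def2-TZVP//B3LYP-D3(BJ)/def2-SVP raises the barrier, counted from the separated molecules, by 3.4 kcal/mol; both barriers are in electronic energy in the gas phase. Then, set against B3LYP-D3(BJ)/def2-SVP, M06-2X/6-31G(d)//B3LYP-D3(BJ)/def2-SVP raises the barrier, counted from the separated molecules, by 1.9 kcal/mol; both barriers are in electronic energy in the gas phase.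

Where does the step lead? The path ends in the cyclobutenone `O=C1C(C(F)F)=C(C(F)(F)F)C1(F)F`. The step has a reaction energy that comes to -67.8 kcal/mol in electronic energy between the minima at the two ends of the path at B3LYP-D3(BJ)/def2-SVP in the gas phase. It also has a reaction energy that comes to -69.5 kcal/mol in electronic energy between the minima at the two ends of the path at ωB97M-V/def2-TZVP//B3LYP-D3(BJ)/def2-SVP in the gas phase.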